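The ring in which the bonds change is the ring of six reacting atoms at the saddle point of `FC(F)(F)[C:2]([CH:4]=[CH2:3])=[O:7].C[C:9](c1c(F)c(F)c(F)c(F)c1F)=[CH2:6]>>C[C@:9]1(c2c(F)c(F)c(F)c(F)c2F)[O:7][C:2](C(F)(F)F)=[CH:4][CH2:3][CH2:6]1`, and it runs through O7, C2, C4, C3, C6 and C9. On the left, `[CH2:3]=[CH:4][C:2](=[O:7])C(F)(F)F` has C2 bearing the trifluoromethyl group and the carbonyl oxygen O7, with C4 and C3 as its vinyl carbons. Its partner `[CH2:6]=[C:9](C)c1c(F)c(F)c(F)c(F)c1F` has C9 bearing a methyl group and a ring with five fluorine atoms, and C6 is its methylene end.

Two bonds must form, C3-C6 and O7-C9. In the same step, C2-O7 drops to a single bond, C3-C4 drops to a single bond, C6-C9 drops to a single bond, and C4-C2 rises to a double bond. The structure on the right, `C[C@@:9]1(c2c(F)c(F)c(F)c(F)c2F)[CH2:6][CH2:3][CH:4]=[C:2](C(F)(F)F)[O:7]1`, is a six-membered ring that holds O7.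

The step drawn here, read from left to right, is a hetero-Diels-Alder reaction of a heterodiene with an alkene.

The saddle point and the minima on both sides were optimised at B3LYP-D3(BJ)/def2-SVP, and the saddle point is exo. The two other levels in this discussion are single points on those geometries. How far does the barrier differ from one level to another for this step? How high is it at each level? And what reaction energy does each level give?

The setting, unless another is named: electronic energy, B3LYP-D3(BJ)/def2-SVP, the gas phase, with a barrier measured from the separated molecules.

Consider first the level that shares its basis set with the geometry's own. Here, with B3LYP-D3(BJ)/def2-SVP as the reference, ωB97X-D/def2-SVP//B3LYP-D3(BJ)/def2-SVP gives a barrier, counted from the separated molecules, that is 5.8 kcal/mol higher, in electronic energy in the gas phase. The next level keeps that functional and changes the basis set. For this one, with B3LYP-D3(BJ)/def2-SVP as the reference, ωB97X-D/6-311+G(d,p)//B3LYP-D3(BJ)/def2-SVP gives a barrier, counted from the separated molecules, that is 9.1 kcal/mol higher, in electronic energy in the gas phase.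

Now the barriers themselves, in that order. The level of the geometry gives a barrier of 7.0 kcal/mol at B3LYP-D3(BJ)/def2-SVP in the gas phase, in electronic energy, above the separated molecules. The single points with the shared basis set yield a barrier of 12.8 kcal/mol at ωB97X-D/def2-SVP//B3LYP-D3(BJ)/def2-SVP in the gas phase, in electronic energy, above the separated molecules. The remaining single points give a barrier of 16.1 kcal/mol at ωB97X-D/6-311+G(d,p)//B3LYP-D3(BJ)/def2-SVP in the gas phase, in electronic energy, above the separated molecules.

The whole step, from the two separate molecules on the left to the ring on the right, remains to be told. The level of the geometry gives a -33.7 kcal/mol reaction energy at B3LYP-D3(BJ)/def2-SVP in the gas phase, in electronic energy, between the separate, relaxed molecules of the two sides. The single points with the shared basis set yield a -38.7 kcal/mol reaction energy at ωB97X-D/def2-SVP//B3LYP-D3(BJ)/def2-SVP in the gas phase, in electronic energy, between the separate, relaxed molecules of the two sides. The remaining single points give a -31.4 kcal/mol reaction energy at ωB97X-D/6-311+G(d,p)//B3LYP-D3(BJ)/def2-SVP in the gas phase, in electronic energy, between the separate, relaxed molecules of the two sides. Endo and exo go by the alkene's methyl group here, and not by its aryl group.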